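Start at the reactant end of the path, before any bond has started to change. The whole step as drawn is `C[Si](C)(C)C[C:6]1=[C:5](C#N)[C@H:2]2O[C@@H:4]1[CH:7]=[CH:8]2>>C[Si](C)(C)C[c:6]1[c:5](C#N)[cH:2]o[cH:4]1.[CH:8]#[CH:7]`. As drawn, from left to right, this step is a retro-Diels-Alder loss of an alkyne from a 7-oxanorbornadiene to a furan.

What does the reactant look like, atom by atom? It is one bicyclic molecule with two bridgehead carbons, C2 and C4. Three bridges join them: the oxygen atom, the two-carbon unit C5 and C6, and the two-carbon unit C7 and C8. A double bond joins C5 to C6, and another joins C7 to C8. The six carbons C2, C5, C6, C4, C7 and C8 form a six-membered ring, and the oxygen atom spans it, closing two five-membered rings, one on each two-carbon bridge. Each bridgehead carbon holds one hydrogen.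

What sits on and next to the reacting atoms? C5 bears the cyano group. C6 bears the trimethylsilylmethyl group, whose methylene carbon links the ring to a silicon atom with three methyl groups. C7 and C8 bear one hydrogen each and nothing else. The two substituted carbons are neighbours, and each stands next to a bridgehead: C5 is joined to C2, and C6 to C4. On the other bridge, C8 is joined to C2, and C7 to C4.

Which bonds break? Two of them: C2-C8 and C4-C7. Both tie a bridgehead carbon to the bridge that carries hydrogens alone. As drawn, no new bond appears between atoms that were apart, and the two carbon-oxygen bonds of the bridge stay in place.

What becomes of the bonds that remain? C2-C5 rises to a double bond. C6-C4 rises to a double bond as well. C5-C6 drops to a single bond. C7-C8 rises to a triple bond.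

What stands at the product end? There are two molecules. C7 and C8 leave with their hydrogens as ethyne, `C#C`. The five-membered ring of C2, C5, C6, C4 and the oxygen atom remains as the furan `C[Si](C)(C)C[c:6]1[cH:4]o[cH:2][c:5]1C#N`, with the cyano group still on C5, the trimethylsilylmethyl group still on C6, and one hydrogen each on C2 and C4.

A bond's progress is the share made of its change in Wiberg bond order from end to end of the path; the energies, electronic, in the gas phase, at B3LYP-D3(BJ)/def2-SVP, count from the minimum at the reactant end of the path. The barrier comes to 40.1 kcal/mol, the reaction energy to +13.3 kcal/mol. The saddle point has C2-C8 at 2.12 Å (bond order 0.41) and C4-C7 at 2.23 Å (bond order 0.35).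

On the mean the two breaking bonds have come 61% of their way at the saddle point; the 90 steps of its class computed alike show a median of 60%, eight of ten between 59% and 62%: this step lies at the upper edge of that span, within a point of its end. These steps split at their median reaction energy, +11.2 kcal/mol: the less uphill half has its saddle points at a median of 60%, the other half at 61%: within a point of each other: in this class the two halves do not part; this step is of the more uphill half. Its class beside two others computed alike, in the order of their median reaction energies; each gives that median and the median of how far the bonds have come at the saddle points: a diimide reduction of an alkyne, 67 steps: -89.5 kcal/mol, 15%; a propargyl Claisen-type [3,3]-sigmatropic rearrangement to an allene, 120 steps: -24.9 kcal/mol, 38%; this step's class, 90 steps: +11.2 kcal/mol, 60%. In this step's class the bonds have come within 2 points of the class's median in eight of ten or more of the steps: so much to allow for on a next step of the class.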